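Which bonds have to be made and which have to be broken in `[CH3:5][OH:9].CCCC[C:4](C)=[O:2]>>[CH2:5]=[O:9].CCCC[C@H:4](C)[OH:2]`? Two bonds form, H5-C4 and H9-O2, and two break, H5-C5 and O9-H9. As drawn, from left to right, this step is an uncatalysed transfer of two hydrogens from an alcohol to a carbonyl group.

Take the left side of the arrow. What are the two molecules? One is methanol, `[CH3:5][OH:9]`. Its carbon, C5, carries three hydrogens, and only one of them, called H5 here, moves; the other two stay where they are. C5 is singly bonded to O9, and O9 bears H9. The other molecule is a ketone with six carbons, `CCCC[C:4](C)=[O:2]`. Its carbonyl carbon, C4, bears a methyl group and an unbranched butyl chain, and it is doubly bonded to O2. Neither molecule has a ring, and neither has a formal charge.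

Where does each hydrogen go? H5 goes from C5 to C4, carbon to carbon. H9 goes from O9 to O2, oxygen to oxygen. Now look at the right side of the arrow: what is new there? C5-O9 rises to a double bond, and you have formaldehyde, `[CH2:5]=[O:9]`, with C5 left holding its two unnamed hydrogens. C4-O2 drops to a single bond, and you have a secondary alcohol, `CCCC[C@H:4](C)[OH:2]`. C4 now carries four different groups, namely the methyl group, the butyl chain, the former H5 and the hydroxyl group, and the drawing gives this new stereocentre one configuration.

The geometries come from B3LYP-D3(BJ)/def2-SVP; the barriers, electronic energies in the gas phase, count from the separated molecules. This step's barrier is 24.4 kcal/mol at B3LYP-D3(BJ)/def2-SVP and 29.3 kcal/mol at B3LYP-D3(BJ)/def2-TZVP: it moves by +4.9 kcal/mol. Among the 123 steps of its class computed alike the median move is +5.5 kcal/mol; between +4.4 kcal/mol and +6.3 kcal/mol lie eight of ten: this step lies inside that span. The barrier at B3LYP-D3(BJ)/def2-SVP with the class's median added came within 1.1 kcal/mol of the barrier at B3LYP-D3(BJ)/def2-TZVP in eight of ten or more of these steps: allow for as much on a next step of the class. This step's own sum, 29.9 kcal/mol, misses its barrier at B3LYP-D3(BJ)/def2-TZVP by 0.6 kcal/mol: within the allowance; with nothing added the two barriers lie 4.9 kcal/mol apart; this step is one of the 123 steps counted.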